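`C1C[N+:5]([O-:7])=[CH:3]C1.C[C:2](C)=[CH:4][N+](=O)[O-]`

The question is how the barrier of this cycloaddition responds when the group on C4 of the alkene is varied, and which other computed quantities change from member to member. On the dipole side, C3 bears one hydrogen and sits beside N5, which carries O7, in the ring of the dipole `[O-][N+]1=CCCC1`. That ring has five atoms. On the alkene, C2 bears two methyl groups in all four members, and C4 bears one hydrogen and the group that varies, as drawn for the nitro member in `C1C[N+:5]([O-:7])=[CH:3]C1.C[C:2](C)=[CH:4][N+](=O)[O-]>>C[C:2]1(C)[C@H:3]2CCC[N:5]2[O:7][C@@H:4]1[N+](=O)[O-]`.

Two bonds form, C3-C2 and O7-C4, and the reacting atoms make up a ring of five atoms at the transition state. C3-N5 drops to a single bond, and C2-C4 drops to a single bond.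

The members fall into two groups by the atom attached to C4. In the nitro member `CC(C)=C[N+](=O)[O-]` that atom is the nitrogen of the nitro group, and in the trifluoroacetyl member `CC(C)=CC(=O)C(F)(F)F` it is a carbonyl carbon; each of these atoms carries a double bond to oxygen. In the difluoromethyl member `CC(C)=CC(F)F` and the cyanomethyl member `CC(C)=CCC#N` it is a saturated carbon, bearing two fluorines in the first and a cyano group in the second.

From these structures the forecaster reasoned that the barrier would depend on how strongly each group withdrew electrons from C4. It reasoned that the nitro group would be the strongest acceptor and would give the lowest barrier. The forecaster expected that the trifluoroacetyl group would come second because a ketone carbonyl should be a somewhat weaker acceptor than a nitro group. The forecaster thought that the two groups on a saturated carbon would be unable to conjugate. The forecaster judged that difluoromethyl would pull harder than cyanomethyl because the nitrile would lie a further bond away, and that cyanomethyl would come last.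

The barriers come next. Unless something else is named, barriers are counted from the separated molecules and given in electronic energy, in the gas phase, at ωB97M-V/def2-TZVP//B3LYP-D3(BJ)/def2-SVP. The blind forecast that the barriers would rise in the order the nitro member, the trifluoroacetyl member, the difluoromethyl member and the cyanomethyl member stays open: the calculation does not settle it: in rising order of the barrier in electronic energy above the separated molecules at ωB97M-V/def2-TZVP//B3LYP-D3(BJ)/def2-SVP in the gas phase: the cyanomethyl member, 13.3 kcal/mol, and the trifluoroacetyl member, 13.4 kcal/mol, and the difluoromethyl member, 13.8 kcal/mol, and the nitro member, 13.8 kcal/mol, about the same. The four members span a range of 0.5 kcal/mol between the lowest and the highest value of the barrier in electronic energy above the separated molecules at ωB97M-V/def2-TZVP//B3LYP-D3(BJ)/def2-SVP in the gas phase in the series.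

Now the reaction energies. In rising order of the reaction energy in electronic energy between the separate, relaxed molecules of the two sides at ωB97M-V/def2-TZVP//B3LYP-D3(BJ)/def2-SVP in the gas phase: the nitro member, -33.3 kcal/mol, and the cyanomethyl member, -32.5 kcal/mol, about the same; the difluoromethyl member, -30.2 kcal/mol; the trifluoroacetyl member, -25.0 kcal/mol.

The transition states themselves are the next subject. For the bonds and charges, the bond orders are of Wiberg's kind, in the IAO basis and the charges are IAO charges, at B3LYP-D3(BJ)/def2-SVP. The transition state is central in all four members. For the bond orders themselves, on average the two forming bonds stand at 43% of their change in bond order at the transition state of the cyanomethyl member, and on average the two forming bonds stand at 42% of their change in bond order at the transition state of the nitro member. Among the distances, in rising order of the length of O7-C4 at the transition state: the cyanomethyl member, 2.03 Å, and the difluoromethyl member, 2.04 Å, about the same; the nitro member, 2.15 Å; the trifluoroacetyl member, 2.38 Å.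

How evenly the two bonds change is a separate question: in rising order of the synchronicity at the transition state: the trifluoroacetyl member, 0.59; the nitro member, 0.73; the difluoromethyl member, 0.93, and the cyanomethyl member, 0.95, about the same. The calculation also ranks the two forming bonds within single members: at the transition state of the nitro member, C3-C2 is further along than O7-C4, and at the transition state of the trifluoroacetyl member, O7-C4 is less advanced than C3-C2. On the oxygen of the dipole, in rising order of the charge on O7 at the transition state: the cyanomethyl member, -0.42 e, and the difluoromethyl member, -0.41 e, about the same; the nitro member, -0.38 e, and the trifluoroacetyl member, -0.37 e, about the same.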